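We begin with what sits on the reacting atoms as drawn: `CC(=O)[N:5]=[S@:6](c1ccc(Cl)cc1)[CH2:7][C:3](C)=[CH2:8]>>CC(=O)[N:5]([CH2:8][C:3](C)=[CH2:7])[S:6]c1ccc(Cl)cc1`. On the left, S6 carries three things: the chlorophenyl ring, N5 and the methylene C7. N5 carries the acetyl group. Next to C7 stands C3, which bears a methyl group and a double bond to the terminal methylene C8. On the right, N5 carries the acetyl group, S6 and C8, and S6 keeps its chlorophenyl ring. The drawing demands two changes at the heart of the molecule: C8-N5 forms and C7-S6 breaks. With that, C3-C7 rises to a double bond, and C8-C3 and N5-S6 each drop to a single bond.

As drawn, from left to right, this step is a [2,3] rearrangement of an allyl sulfilimine to an N-allyl sulfenamide.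

Let us first write up what one would expect from these structures alone. One would expect a concerted path in a single stage, through one transition state. The forecaster argued that a long, weak C7-S6 should stretch before a short, strong C8-N5 closes. The transition state should still lie near the centre of the path. The forecaster judged that an exergonic step with an acyl group and an aryl sulfur would fix the height of the barrier.

Now we walk along the path, and two conventions go up on the board first: what follows is electronic energy at B3LYP-D3(BJ)/def2-SVP in the gas phase, with each barrier counted from the minimum at the reactant end of the path, wherever nothing else is named. Charges are IAO charges and bond orders are Wiberg bond orders in the IAO basis.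

Where does the transition state lie? The transition state comes at 48% of the stretch of the path in which the bonds change. We look at C8-N5 and C7-S6 at that point: at 48% of the stretch of the path in which the bonds change, the electronic energy at B3LYP-D3(BJ)/def2-SVP in the gas phase is 12.9 kcal/mol above the minimum at the reactant end of the path, with C8-N5 at 2.32 Å (bond order 0.29), C7-S6 at 2.54 Å (0.29).

How high is this saddle point? The calculation gives a barrier of 23.2 kcal/mol above the minimum at the reactant end of the path, in electronic energy at ωB97M-V/def2-TZVP//B3LYP-D3(BJ)/def2-SVP in the gas phase. We also write down a barrier of 12.9 kcal/mol above the minimum at the reactant end of the path, in electronic energy at B3LYP-D3(BJ)/def2-SVP in the gas phase. The blind forecast of 24.0 kcal/mol for the barrier in electronic energy above the minimum at the reactant end of the path at B3LYP-D3(BJ)/def2-SVP in the gas phase turned out 11.1 kcal/mol too high.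

As to the position of the saddle point, the blind forecast that the transition state would be central holds: judged by how far the bond changes have come at the transition state, 46% on average (under 40% early, over 60% late), the transition state is central; the per cent of the stretch says where it lies on the way, which is another measure.

Do C7-S6 and C8-N5 change together, or one after the other? The blind forecast that C7-S6 would change before C8-N5 along the path holds: along the path C7-S6 changes before C8-N5. On the board we add that C7-S6 is half changed at 35% of the stretch of the path in which the bonds change, and that C8-N5 is half changed at 65% of that stretch.

For the overall shape of the path, the blind forecast that the path would run in one stage holds: along the path the bonds change in one stage.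

We turn once more to C8-N5 and C7-S6: at 76% of the stretch of the path in which the bonds change, the electronic energy at B3LYP-D3(BJ)/def2-SVP in the gas phase is 6.7 kcal/mol above the minimum at the reactant end of the path, with C8-N5 at 1.85 Å (bond order 0.68), C7-S6 at 2.76 Å (0.08).

The path goes on beyond the point at 76% of that stretch: the energy there is still 33.5 kcal/mol above the minimum at the product end of the path. The calculation gives a -26.8 kcal/mol reaction energy between the minima at the two ends of the path, in electronic energy at B3LYP-D3(BJ)/def2-SVP in the gas phase. The def2-SVP basis is too small for the bonds of oxidised sulfur. On the same geometries the more reliable ωB97M-V/def2-TZVP gives this step a reaction energy of -20.6 kcal/mol.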